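`O=[C:9]1[O:7][C@@H:1]2[CH:8]=[CH:11][C@@:3]1(F)[C:6](c1ccc(C(F)(F)F)cc1)=[CH:10]2>>O=[C:9]=[O:7].FC(F)(F)c1ccc(-[c:6]2[c:3](F)[cH:11][cH:8][cH:1][cH:10]2)cc1`

`CC(C)(C)[C:6]1=[CH:10][C@H:1]2[O:7][C:9](=O)[C@:3]1(F)[CH:11]=[CH:8]2>>O=[C:9]=[O:7].CC(C)(C)[c:6]1[c:3](F)[cH:11][cH:8][cH:1][cH:10]1`

Taken from left to right as drawn, the one reaction is a retro-Diels-Alder loss of carbon dioxide from the bicyclic adduct of a 2-pyrone and an alkyne and so is the other.

In both reactions the left-hand side is one bicyclic molecule and the right-hand side is two molecules: carbon dioxide and a substituted fluorobenzene. On the left, the bridgehead carbons C1 and C3 are linked by three bridges of two atoms each. These are O7-C9, with its carbonyl oxygen on C9, then C11-C8 and C6-C10, and C3 carries the fluorine. Two bonds of the left-hand side are gone on the right, C3-C9 and C1-O7. In carbon dioxide O7-C9 rises to a double bond. The six carbons C1, C3, C6, C8, C10 and C11 make up the benzene ring of the right-hand side: C3-C11, C3-C6, C8-C1 and C1-C10 gain double-bond character, and C11-C8 and C6-C10, drawn double on the left, become bonds of that ring.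

The one group that is changed stands on C6: a 4-(trifluoromethyl)phenyl group in the 4-(trifluoromethyl)phenyl member, a tert-butyl group in the tert-butyl member. On the left-hand side C6 is next to C3, one end of the breaking C3-C9, and is separated from C1, one end of the breaking C1-O7, by C10. On the right-hand side the group sits on the benzene ring at C6, next to the fluorine-bearing C3, and carbon dioxide carries no part of it.

The four reaction energies are computed at B3LYP-D3(BJ)/def2-SVP for the gas phase; right-hand side less left-hand side, taken between the separate, relaxed molecules of the two sides: that is either member's reaction energy; the four numbers rest on the structures optimised at B3LYP-D3(BJ)/def2-SVP, on which the harmonic frequencies are computed at the same level; which member has the lower, that is the more negative, reaction energy is said only for differences above 1.0 kcal/mol; in the free energies the temperature is 298.15 K and each molecule is an ideal gas at 1 atm; where one molecule becomes two, vibration is traded for the free motion of a further molecule, and the entropy so gained puts the reaction energy in free energy below the electronic one.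

In electronic energy, -50.9 kcal/mol is computed as the reaction energy of the 4-(trifluoromethyl)phenyl member, -48.5 kcal/mol as that of the tert-butyl member: a difference of 2.4 kcal/mol, and the 4-(trifluoromethyl)phenyl member lies lower.

In free energy the reaction energy of the 4-(trifluoromethyl)phenyl member is -63.3 kcal/mol and that of the tert-butyl member -61.6 kcal/mol, so that the 4-(trifluoromethyl)phenyl member lies 1.7 kcal/mol lower.

The difference, the tert-butyl member's reaction energy less the 4-(trifluoromethyl)phenyl member's, is itself a reaction energy: that of a formal exchange, the tert-butyl member's reaction run forwards and the 4-(trifluoromethyl)phenyl member's run backwards.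

From electronic energy to free energy, -12.4 kcal/mol is the shift of the 4-(trifluoromethyl)phenyl member's reaction energy and -13.1 kcal/mol that of the tert-butyl member's; the difference was +2.4 kcal/mol and becomes +1.7 kcal/mol: a change of 0.7 kcal/mol.

For 326 pairs from 245 reactions of the class, a pair's difference changes by a median of 0.4 kcal/mol, against 13.4 kcal/mol for a reaction energy alone, both as sizes; in eight pairs out of ten the change is 0.8 kcal/mol or less; 247 pairs can be ranked in electronic energy, and in free energy the ranking is unchanged in 213, reversed in none and lost, as too close, in 34; this pair was itself counted.

Looking ahead to the next pair of this class, the difference in electronic energy is kept as the estimate in free energy, with 0.8 kcal/mol either way covering eight cases out of ten; in 213 of the 247 ranked pairs the lower member stays the same; single reaction energies are shifted at least twice as much, 13.4 kcal/mol against 0.4 kcal/mol in the median; agreement between the two settings is counted; the accuracy of the harmonic treatment is a separate matter.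

For this pair the rule is off by 0.7 kcal/mol, a miss within the 0.8 kcal/mol that covers eight pairs in ten; the 4-(trifluoromethyl)phenyl member stays the lower member, in electronic energy and in free energy.

How often such an estimate holds was counted on some computed cases of the class; for further cases it may hold less often.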